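On seeing `C[CH3:2]` and `CC[N:4](O)[CH:3]=O` side by side, the forecaster thought of a cyclic exchange among four atoms, with one sigma bond of each molecule given up and two new ones made. The bonds at issue can be read off the drawing. H2-C2 breaks and N4-C3 breaks, while C2-C3 forms and N4-H2 forms, and the products are `CCC=O` and `CCNO`.

The forecaster reasoned that the carbon-hydrogen bond of the alkane would be strong and unpolarized, so that pulling the hydrogen toward nitrogen should cost a great deal before the new carbon-carbon bond could repay anything. The forecaster argued that the lone pair on nitrogen would be shared with the formyl carbonyl and should thereby stiffen the bond that has to be cut. It reasoned that the hydroxyl group on nitrogen could offset this only in part. The forecaster pictured the small ring as forcing poor overlap along the hydrogen transfer, and a very high barrier was expected. The forecaster judged the exchange of bonds to be close to thermoneutral, so the transition state should lie near the middle of the path. The new carbon-carbon bond was expected to be still long there, and the hydrogen was expected to stand roughly midway between the two heavy atoms that it connects.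

Names are needed before the computed structure is discussed: partner A is `C[CH3:2]`, which bears C2 and H2, and partner B is `CC[N:4](O)[CH:3]=O`, which bears C3 and N4. At the saddle point the reacting atoms form a ring of four atoms, and the path runs in one stage. The optimised structure has a C2-C3 distance of 2.14 Å at the transition state, to be set against a C2-C3 distance of 1.51 Å at the product end of the path. The blind forecast of 2.15 Å for C2-C3 at the transition state came out 0.01 Å too long, which counts as a hit. The transferring hydrogen is the next matter. The geometry shows an N4-H2 distance of 1.24 Å and an H2-C2 distance of 1.48 Å. For the contact to nitrogen, the forecast of 1.40 Å for N4-H2 came out 0.16 Å too long. The vibration that carries the system over the saddle point has a single imaginary frequency of 1718i cm-1; within it, H2-C2 makes up 62% of the stretching of the four forming and breaking bonds in the imaginary mode and N4-H2 makes up 38% of the stretching of the four forming and breaking bonds in the imaginary mode.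

How far each bond has changed is a separate question from its length, and a convention is required for it: the charges are IAO charges and the bond orders are of Wiberg's kind, in the IAO basis, at B3LYP-D3(BJ)/def2-SVP. By that measure, H2-C2 has covered 69% of the way to its product bond order at the transition state, and N4-H2 has covered 53% of the way to its product bond order. For the two bonds between heavy atoms, N4-C3 has covered 43% of the way to its product bond order, and C2-C3 has covered 38% of the way to its product bond order. Over the whole set, on average the four forming and breaking bonds stand at 51% of their change in bond order. On the location of the saddle point along the path, the blind forecast that the transition state would be central holds: the saddle point is central.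

The energies remain. Throughout what follows, energies are given in electronic energy at ωB97M-V/def2-TZVP//B3LYP-D3(BJ)/def2-SVP in the gas phase, unless something else is named, and a barrier is counted from the complex of the two partners. A decomposition of the climb is available: the electronic distortion energy of partner B at B3LYP-D3(BJ)/def2-SVP in the gas phase, 25.8 kcal/mol, is smaller than that of partner A, 41.4 kcal/mol. The two deformed molecules meet with an electronic interaction energy of 5.2 kcal/mol between the two distorted partners at the transition state at B3LYP-D3(BJ)/def2-SVP in the gas phase. Counted from the free molecules, the calculation gives a barrier of 72.5 kcal/mol in electronic energy above the separated molecules at B3LYP-D3(BJ)/def2-SVP in the gas phase. The two ends of the path are separated by an 11.1 kcal/mol reaction energy in electronic energy between the minima at the two ends of the path at ωB97M-V/def2-TZVP//B3LYP-D3(BJ)/def2-SVP in the gas phase. At this level and between these minima, the reaction is more uphill than the nearly thermoneutral exchange that the forecaster expected. The step itself has a barrier of 78.2 kcal/mol in electronic energy above the complex of the two partners at ωB97M-V/def2-TZVP//B3LYP-D3(BJ)/def2-SVP in the gas phase. The blind forecast of 78.0 kcal/mol for the barrier in electronic energy above the complex of the two partners at ωB97M-V/def2-TZVP//B3LYP-D3(BJ)/def2-SVP in the gas phase came out 0.2 kcal/mol too low, which counts as a hit.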